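Before anything is claimed, look at what is drawn: `[C@H:5]1([c:4]2cc(c(OC)c(OC)c2)OC)[C@](C(Nc2ccccc2)=O)(C1)C(=O)OCC.[O:2][N:8]1C(c2ccccc2C1=O)=O>>COc1c(OC)c[c:4]([C:5]2C[C@]2(C(Nc2ccccc2)=O)C(OCC)=O)cc1OC.C1(=O)c2c(C([N:8]1[OH:2])=O)cccc2`. On the left, C5 belongs to a three-membered ring, bears H5 and is bonded through C4 to a benzene ring with three methoxy groups. The quaternary carbon of that ring bears an ester group and an amide group. In the other partner, O2 is bonded to N8, and N8 belongs to a five-membered ring with two carbonyl groups. On the right, the former H5 is bonded to O2 and C5 carries no hydrogen. The C5-H5 bond breaks and the H5-O2 bond forms. The drawing shows a hydrogen atom transfer to the phthalimide N-oxyl radical.

What has to be known is how hard H5 is to remove, and how far it has moved at the top of the barrier. The forecaster was shown the structures, the changing bonds, the method and the questions, but no number. The forecaster reasoned that the new oxygen-hydrogen bond would be rather weak for its kind. It argued that the C5-H5 bond should be unusually strong because the three-membered ring gives it high s character. It expected the resulting radical to resist planarising, and it reasoned that overlap with the aryl ring would be partial. So the forecaster concluded that the step should be clearly uphill. The forecaster judged that the trimethoxyphenyl group should give some relief by stabilising positive charge on carbon. The forecaster thought the adjacent quaternary carbon would work slightly against abstraction. It expected an electronic barrier above that of ordinary benzylic abstraction by this radical. The forecaster argued that an uphill step should have a late transition state. It expected H5 to lie closer to O2 than to C5, and it guessed a length for each of the two bonds.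

For what follows, numbers mean gas-phase electronic energy, counted from the partners' complex. Both energies and geometries are those of a neural network potential named OrbMol v2. The potential approximates ωB97M-V with def2-TZVPD. A small network taught on like steps at the potential's target DFT level adjusted the electronic energies and left the geometries unchanged.

How high is the barrier? The calculation arrives at an activation barrier of 26.3 kcal/mol. The blind guess of 21.0 kcal/mol for the barrier lies 5.3 kcal/mol under the calculated value. The barrier is counted from one conformer and arrangement of the partners, and a lower one is not ruled out.

How does the product side compare with the reactant side? The step carries an energy change of 10.3 kcal/mol, between the path's two minima, where the products remain together as one complex.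

Now the bonds themselves, and the breaking one needs measuring next. For C5-H5 the optimised structures have a C5-H5 length of 1.08 Å at the reactant end and a C5-H5 distance of 1.36 Å in the transition structure. The guess of 1.35 Å for C5-H5 is 0.01 Å shorter than the calculated value.

What of the bonds beside the moving hydrogen? At C5 the computed structures show a C5-C4 length of 1.49 Å in the path's first minimum, a C5-C4 distance of 1.45 Å in the transition state and a C5-C4 distance of 1.39 Å at the end of the path. At O2 they show an N8-O2 length of 1.25 Å at the reactant end of the path, an N8-O2 distance of 1.32 Å at the transition state and an N8-O2 distance of 1.36 Å in the path's last minimum.

That leaves the bond that forms. For H5-O2 the calculation yields H5-O2 at 0.99 Å at the product end and an H5-O2 distance of 1.18 Å at the transition state. The forecast of 1.19 Å for H5-O2 is 0.01 Å longer than the calculated value. Electronic energies contain no zero-point energy, and a hydrogen moves in this step. A hydrogen bond that is not drawn joins the former H5 to a carbonyl oxygen (three bonds from C5) at the end.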